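How high is the barrier for this hydrogen to travel along the chain, and what does the transition state look like?

Let us begin with what the forecaster could see, and what it could not. The forecaster could see the structures, the bonds that change, the level and the medium, but it could see no number from the calculation. The step is drawn like this: `C[Si](C)(C)/[C:6](=[CH:1]/[C:3](C)=[CH2:8])[CH3:5]>>C[Si](C)(C)[C:6]([CH:1]=[C:3](C)[CH3:8])=[CH2:5]`.

Read the left side with care. H5 sits on C5, a methyl carbon attached to C6. C6 also carries the trimethylsilyl group and is double-bonded to C1. C1 is joined to C3, which bears a methyl group and is double-bonded to the methylene end C8. On the right side, the former H5 sits on C8, and C5 has become a methylene end. So H5-C8 forms and H5-C5 breaks. Along the carbon chain, C5-C6 rises to a double bond, C6-C1 drops to a single bond, C1-C3 rises to a double bond, and C3-C8 drops to a single bond.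

The step drawn here, read from left to right, is a [1,5]-sigmatropic hydrogen shift.

The forecaster pictured a cyclic transition state with H5 bridging C5 and C8. The forecaster reasoned that each side would carry one trisubstituted and one terminal disubstituted double bond, swapped between the two ends. It expected the product to lie close to the reactant in energy, perhaps marginally lower. It inferred that so balanced an exchange should give a central transition state with H5 roughly midway between C5 and C8. The forecaster judged that both partial bonds should stretch to a similar length, with H5-C5 a touch longer than H5-C8. The forecaster argued that the hydrogen would have to pass through a pericyclic ring, which should also cost some bending. It expected alkyl substitution on the diene to lower that cost only slightly. The forecaster concluded with one figure for the barrier and one length for each partial bond.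

Now to the calculation, beginning with the geometry. Take the C5 side, where the optimised structures have H5-C5 measuring 1.10 Å at the reactant end of the path and H5-C5 measuring 1.42 Å at the transition state. The forecast of 1.43 Å for H5-C5 proved 0.01 Å too long, which counts as a hit. The C8 side carries H5-C8 measuring 1.10 Å at the product end of the path and H5-C8 measuring 1.43 Å at the transition state. The forecast of 1.41 Å for H5-C8 proved 0.02 Å too short, which counts as a hit.

How far have H5-C5 and H5-C8 come? The charges are IAO charges and the bond orders are of Wiberg's kind, in the IAO basis, at B3LYP-D3(BJ)/def2-SVP. The two partial bonds show an H5-C8 bond order of 0.46 at the transition state and an H5-C5 bond order of 0.47. H5-C8 has covered 48% of the way to its product bond order, and H5-C5 has covered 51% of the way to its product bond order. The two forming and breaking bonds have made 50% of their change in bond order on average. The blind forecast that the transition state would be central holds: the saddle point is central. H5-C5 and H5-C8 are about equally far along at the transition state.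

The saddle point has a single imaginary frequency of 1635i cm-1. Bond by bond, H5-C8 makes up 49% of the stretching of the two forming and breaking bonds in the imaginary mode, and H5-C5 makes up 51% of the stretching of the two forming and breaking bonds in the imaginary mode.

What of the carbon chain? The two bonds headed for double bonds show a C5-C6 bond order of 1.36 at the transition state and a C1-C3 bond order of 1.42. The two headed for single bonds show a C6-C1 bond order of 1.45 and a C3-C8 bond order of 1.36. Along the path the bonds change in one stage. The migrating atom itself appears as H5 with a charge of 0.14 e at the reactant end of the path and H5 with a charge of 0.15 e at the transition state.

That leaves the energies. Unless something else is named, an energy here is an electronic energy at B3LYP-D3(BJ)/def2-TZVP on geometries from B3LYP-D3(BJ)/def2-SVP in the gas phase and a barrier is counted from the reactant at its lowest located minimum. Between the two ends of the step, the calculation arrives at a reaction energy that comes to -0.8 kcal/mol between the reactant and the product, each at its lowest located minimum, in electronic energy at B3LYP-D3(BJ)/def2-TZVP//B3LYP-D3(BJ)/def2-SVP in the gas phase. A continuum medium can be tried as well: at B3LYP-D3(BJ)/def2-SVP, in electronic energy, the SMD (solvation model based on density) continuum model of acetonitrile in place of the gas phase moves the barrier, counted from the reactant at its lowest located minimum, by 0.1 kcal/mol: the two values count as about the same.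

Now the barrier itself. Keeping the structures of the saddle point and of the minima on both sides as B3LYP-D3(BJ)/def2-SVP gave them, the barrier in electronic energy above the reactant at its lowest located minimum in the gas phase is 32.6 kcal/mol at B3LYP-D3(BJ)/def2-SVP, 37.2 kcal/mol at ωB97M-V/def2-TZVP, 36.4 kcal/mol at ωB97X-D/6-311+G(d,p), 36.6 kcal/mol at ωB97X-D/def2-TZVP and 34.3 kcal/mol at B3LYP-D3(BJ)/def2-TZVP. The blind forecast of 35.0 kcal/mol for the barrier in electronic energy above the reactant at its lowest located minimum at B3LYP-D3(BJ)/def2-TZVP//B3LYP-D3(BJ)/def2-SVP in the gas phase proved 0.7 kcal/mol too high, which counts as a hit.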